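`CC[C:7]#[N+:4][O-:2].CS[CH:5]=[CH2:8]`

Student: When someone quotes "the barrier" of this cycloaddition, which number is meant?

Tutor: Look at the ring of five atoms in which the bonds change: O2, N4, C7, C8 and C5. Three of them, C7, N4 and O2, come from `CC[C:7]#[N+:4][O-:2]`, where C7 carries an ethyl group. The other two, C5 and C8, come from `CS[CH:5]=[CH2:8]`, where C5 carries the methylthio group and C8 is the methylene end. C7-C8 forms and O2-C5 forms, and the product is `CC[C:7]1=[N:4][O:2][C@@H:5](SC)[CH2:8]1`. In it C7-N4 drops to a double bond and C8-C5 drops to a single bond. There is one saddle point, then. How high does it lie, and how does the answer depend on the kind of energy and on the level?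

A convention comes before any number: unless something else is named, an energy here is an electronic energy at ωB97M-V/def2-TZVP on geometries from B3LYP-D3(BJ)/def2-SVP in the gas phase, and a barrier is counted from the separated molecules. On that footing the step has a barrier in electronic energy above the separated molecules at ωB97M-V/def2-TZVP//B3LYP-D3(BJ)/def2-SVP in the gas phase that comes to 11.3 kcal/mol.

Now walk through the kinds of energy. With the vibrational ground state included, going from electronic energy to electronic energy with zero-point energy at B3LYP-D3(BJ)/def2-SVP in the gas phase moves the barrier, counted from the separated molecules, by 1.0 kcal/mol, which counts as about the same. One step on, going from electronic energy to enthalpy at B3LYP-D3(BJ)/def2-SVP in the gas phase moves the barrier, counted from the separated molecules, by 0.4 kcal/mol, which counts as about the same. Free energy is the next stop, and there the same saddle point carries a barrier in free energy (harmonic, 1 atm) above the separated molecules at ωB97M-V/def2-TZVP//B3LYP-D3(BJ)/def2-SVP in the gas phase that comes to 24.7 kcal/mol. What happens if the soft vibrations are handled differently? In the treatment after Grimme, the entropy of each vibration is placed between that of a harmonic oscillator and that of a free rotor, closer to the rotor the softer the vibration is, while zero-point energy and enthalpy stay harmonic. Done that way, the calculation yields a barrier in free energy (low modes after Grimme, 1 atm) above the separated molecules at ωB97M-V/def2-TZVP//B3LYP-D3(BJ)/def2-SVP in the gas phase that comes to 25.2 kcal/mol. The standard state is the remaining choice here. With the other standard state one finds a barrier in free energy (harmonic, 1 M) above the separated molecules at ωB97M-V/def2-TZVP//B3LYP-D3(BJ)/def2-SVP in the gas phase that comes to 22.8 kcal/mol, and with both changes made there is a barrier in free energy (low modes after Grimme, 1 M) above the separated molecules at ωB97M-V/def2-TZVP//B3LYP-D3(BJ)/def2-SVP in the gas phase that comes to 23.3 kcal/mol.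

Then the level of theory, on unchanged geometries. What does each one return for the electronic barrier? Side by side, with the saddle point and the minima on both sides kept as optimised at B3LYP-D3(BJ)/def2-SVP, the barrier in electronic energy above the separated molecules in the gas phase comes to 5.9 kcal/mol at B3LYP-D3(BJ)/def2-SVP, 4.6 kcal/mol at B3LYP-D3(BJ)/6-31G(d), 13.3 kcal/mol at M06-2X/def2-TZVP, 10.4 kcal/mol at ωB97X-D/def2-SVP and 11.3 kcal/mol at ωB97M-V/def2-TZVP. Each can also be referred to the level that produced the geometries. For the other basis set, set against B3LYP-D3(BJ)/def2-SVP, B3LYP-D3(BJ)/6-31G(d)//B3LYP-D3(BJ)/def2-SVP lowers the barrier, counted from the separated molecules, by 1.3 kcal/mol, both in electronic energy in the gas phase. For the second functional, set against B3LYP-D3(BJ)/def2-SVP, ωB97X-D/def2-SVP//B3LYP-D3(BJ)/def2-SVP raises the barrier, counted from the separated molecules, by 4.5 kcal/mol, both in electronic energy in the gas phase. For the third, set against B3LYP-D3(BJ)/def2-SVP, M06-2X/def2-TZVP//B3LYP-D3(BJ)/def2-SVP raises the barrier, counted from the separated molecules, by 7.4 kcal/mol, both in electronic energy in the gas phase.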